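At the reactant end of the path, with every bond still as drawn, two separate molecules are present, and the step joins them: `C/[N:2]=[N+:1](\C)[N-:3]C1CC1.C1[CH:4]=[CH:7]1>>C[N:2]1[N:1](C)[N:3](C2CC2)[C@H:7]2C[C@@H:4]12`. The step drawn here, read from left to right, is a 1,3-dipolar cycloaddition of an azimine to an alkene. The azimine `C/[N:2]=[N+:1](\C)[N-:3]C1CC1` is an open chain of three nitrogen atoms, running N2, N1, N3. N2-N1 is drawn as a double bond and N1-N3 as a single bond. The formal positive charge stands on the middle atom, N1, and the formal negative charge on the end atom N3, while N2 carries no formal charge. Every nitrogen of the chain bears one substituent: a methyl group on N2, a second methyl group on N1, and a cyclopropyl group on N3, attached through one carbon of its three-membered ring. The reacting ends of the chain are therefore N2, with its methyl group, and N3, with its cyclopropyl group, and the methyl group on N1 stands next to both of them. The alkene `C1[CH:4]=[CH:7]1` is cyclopropene, a three-membered ring. Its double bond is C4-C7, each of these two carbons bears one hydrogen, and both are bonded to the same methylene group, the third member of the ring. The alkene carries no other substituent. Two bonds form in this step, N2-C4 and N3-C7, each joining an end of the nitrogen chain to a carbon of the double bond. In the drawn product `C[N:2]1[N:1](C)[N:3](C2CC2)[C@H:7]2C[C@@H:4]12`, N2-N1 drops to a single bond and C4-C7 drops to a single bond. The formal charges of the azimine are gone there, and each of the three nitrogens is neutral, with three single bonds. N2, N1, N3, C7 and C4 make up a new five-membered ring in the product, and that ring shares C4-C7 with the three-membered ring, which keeps its methylene group. C4 and C7 each still bear one hydrogen, and the methyl and cyclopropyl groups stay on the nitrogens that bore them in the azimine. At the saddle point the reacting atoms form a ring of five atoms, and the arrangement is endo: the methylene group bonded to both C4 and C7 points to the side of the middle atom, N1. How far a bond has come means the share that it has made of its change in Wiberg bond order between the path's two ends; energies are electronic, at B3LYP-D3(BJ)/def2-SVP, in the gas phase, counted from the complex of the two partners. This step's barrier is 11.3 kcal/mol and its reaction energy -44.4 kcal/mol. The saddle point has N2-C4 at 2.12 Å (bond order 0.36) and N3-C7 at 2.27 Å (bond order 0.30). On the mean the two forming bonds have come 32% of their way at the saddle point; the 227 steps of its class computed alike show a median of 38%, eight of ten between 33% and 41%: this step lies at the lower edge of that span, within a point of its end. Halved at the median of their reaction energies, -29.2 kcal/mol, these steps show a median of 37% at the saddle points of the more downhill half and of 39% in the other half: in this class the bonds have come less far at the saddle points of the more downhill steps; this step is of the more downhill half. Its class beside two others computed alike, in the order of their median reaction energies; each gives that median and the median of how far the bonds have come at the saddle points: a loss of carbon dioxide from a dioxazolone to an isocyanate (the Lossen type), 259 steps: -46.1 kcal/mol, 45%; this step's class, 227 steps: -29.2 kcal/mol, 38%; a Chugaev elimination, 110 steps: +5.0 kcal/mol, 46%. Eight of ten or more of the steps of this step's class keep within 5 points of its median; allow for as much on a next step of the class; less far the more downhill that next step is.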